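`C[C@H:6]([C:3](CC#N)=[O:2])[Si:5](C)(C)C`

Look for two bonds in this reaction, Si5-O2 to be made and Si5-C6 to be broken: `C[C@H:6]([C:3](CC#N)=[O:2])[Si:5](C)(C)C>>C/[CH:6]=[C:3](/CC#N)[O:2][Si:5](C)(C)C`. As drawn, from left to right, this step is a 1,3-shift of a silyl group from carbon to oxygen.

What do you have on the left? A ketone, with its carbonyl between C3 and O2. C3 has three neighbours: O2, C6 and a methylene group that bears the cyano group. What sits on C6? Four different things: a methyl group, a hydrogen, the carbonyl carbon C3 and the silicon Si5. The drawing fixes the configuration at this stereocentre. Si5 carries three methyl groups, and C6 is its fourth neighbour. O2 starts with no bond to silicon. Now count along the chain from silicon to oxygen: Si5, C6, C3, O2. You have four atoms in a row, and every bond that changes in this step lies between them.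

What happens along that chain? Si5-C6 breaks and Si5-O2 forms, and the silicon keeps its three methyl groups. C6-C3 rises to a double bond, and C3-O2 drops to a single bond. Does anything else change? The methyl group on C6, the methylene group and the cyano group stay attached to the same atoms, and no hydrogen changes place.

What is new in the product? You now have a carbon-carbon double bond, drawn with a defined geometry, and O2 bears the trimethylsilyl group. C6 has lost its stereocentre and now bears just the methyl group and the hydrogen beside the double bond.

The geometries come from B3LYP-D3(BJ)/def2-SVP; the barriers, electronic energies in the gas phase, count from the reactant at its lowest located minimum. From B3LYP-D3(BJ)/def2-SVP to ωB97M-V/def2-TZVP this step's barrier goes from 39.2 kcal/mol to 35.1 kcal/mol: by -4.1 kcal/mol. Of its class 118 steps are computed alike: for them that move has a median of -3.5 kcal/mol, and eight of ten lie between -4.1 kcal/mol and -2.7 kcal/mol: this step lies at the lower edge of that span. In eight of ten or more of these steps the class's median, added to the barrier at B3LYP-D3(BJ)/def2-SVP, gave the barrier at ωB97M-V/def2-TZVP to within 0.8 kcal/mol: on a next step of the class computed alike allow for that much. For this step too the sum came within the allowance: 35.7 kcal/mol, 0.6 kcal/mol from its barrier at ωB97M-V/def2-TZVP; without the median added the miss is 4.1 kcal/mol; this step is one of the 118 steps counted.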